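What do we mean by "the barrier" of this step, when one saddle point can be quoted with so many different numbers?

Start with the drawing, before any energy: `C/[CH:8]=[N+:6](/C)[O-:7].COC(=O)C[C:5](C)=[CH2:3]>>COC(=O)C[C@:5]1(C)[O:7][N:6](C)[C@H:8](C)[CH2:3]1`. On the nitrone, C8 carries a methyl group and a hydrogen, N6 carries a methyl group, and O7 is the negatively charged end. On the alkene, C3 is a bare methylene end, while C5 carries a methyl group and a methylene that leads to the ester group. The step drawn here, read from left to right, is a 1,3-dipolar cycloaddition of a nitrone to an alkene. C8-C3 forms and O7-C5 forms. C8-N6 drops to a single bond, and C3-C5 drops to a single bond. The product `COC(=O)C[C@@]1(C)C[C@@H](C)N(C)O1` has a five-membered ring.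

The forecaster reasoned that building a quaternary centre at C5 should raise the barrier somewhat. The forecaster expected a clear release of energy, since two pi bonds would become two sigma bonds. From the structures one would also expect the quaternary centre and the eclipsing in the ring to limit that gain.

One convention comes before any energy: unless the sentence names something else, read every energy as electronic energy at ωB97M-V/def2-TZVP on geometries from B3LYP-D3(BJ)/def2-SVP in the gas phase and every barrier as measured from the separated molecules. For this saddle point the calculation finds a barrier that comes to 13.7 kcal/mol in electronic energy above the separated molecules at ωB97M-V/def2-TZVP//B3LYP-D3(BJ)/def2-SVP in the gas phase. On the height of that saddle point, the blind forecast of 15.5 kcal/mol for the barrier in electronic energy above the separated molecules at ωB97M-V/def2-TZVP//B3LYP-D3(BJ)/def2-SVP in the gas phase lies 1.8 kcal/mol over the calculated value and counts as a hit.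

Now walk through the kinds of energy. Next in line stands a barrier that comes to 15.6 kcal/mol in electronic energy with zero-point energy above the separated molecules at ωB97M-V/def2-TZVP//B3LYP-D3(BJ)/def2-SVP in the gas phase. Enthalpy brings a barrier that comes to 14.6 kcal/mol in enthalpy above the separated molecules at ωB97M-V/def2-TZVP//B3LYP-D3(BJ)/def2-SVP in the gas phase.

The free energy of activation is the free energy of the saddle point minus that of the starting molecules, at a chosen temperature and standard state. For this step it comes out as a barrier that comes to 30.9 kcal/mol in free energy (harmonic, 1 atm) above the separated molecules at ωB97M-V/def2-TZVP//B3LYP-D3(BJ)/def2-SVP in the gas phase. Another treatment of the low modes brings a barrier that comes to 30.4 kcal/mol in free energy (low modes after Grimme, 1 atm) above the separated molecules at ωB97M-V/def2-TZVP//B3LYP-D3(BJ)/def2-SVP in the gas phase. Changing the standard state brings a barrier that comes to 29.0 kcal/mol in free energy (harmonic, 1 M) above the separated molecules at ωB97M-V/def2-TZVP//B3LYP-D3(BJ)/def2-SVP in the gas phase. Changing both brings a barrier that comes to 28.5 kcal/mol in free energy (low modes after Grimme, 1 M) above the separated molecules at ωB97M-V/def2-TZVP//B3LYP-D3(BJ)/def2-SVP in the gas phase.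

Now hold the geometries still and change the method: one set of structures, the saddle point and the minima on both sides as optimised at B3LYP-D3(BJ)/def2-SVP, gives a barrier in electronic energy above the separated molecules in the gas phase of 6.5 kcal/mol at B3LYP-D3(BJ)/def2-SVP, 14.8 kcal/mol at M06-2X/def2-TZVP, 5.9 kcal/mol at PBE0-D3(BJ)/def2-SVP, 16.4 kcal/mol at ωB97X-D/def2-TZVP and 13.7 kcal/mol at ωB97M-V/def2-TZVP. With B3LYP-D3(BJ)/def2-SVP as the reference, M06-2X/def2-TZVP//B3LYP-D3(BJ)/def2-SVP gives a barrier, counted from the separated molecules, that is 8.3 kcal/mol higher, in electronic energy in the gas phase, and with B3LYP-D3(BJ)/def2-SVP as the reference, ωB97X-D/def2-TZVP//B3LYP-D3(BJ)/def2-SVP gives a barrier, counted from the separated molecules, that is 9.9 kcal/mol higher, in electronic energy in the gas phase. With B3LYP-D3(BJ)/def2-SVP as the reference, PBE0-D3(BJ)/def2-SVP//B3LYP-D3(BJ)/def2-SVP moves the barrier, counted from the separated molecules, by no more than 0.6 kcal/mol, in electronic energy in the gas phase: the two values count as about the same.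

A continuum medium is the last thing varied. At B3LYP-D3(BJ)/def2-SVP, in electronic energy, a conductor-like polarizable continuum model of acetonitrile in place of the gas phase raises the barrier, counted from the separated molecules, by 3.7 kcal/mol, and at B3LYP-D3(BJ)/def2-SVP, in electronic energy, the SMD (solvation model based on density) continuum model of acetonitrile in place of the gas phase raises the barrier, counted from the separated molecules, by 3.5 kcal/mol. At B3LYP-D3(BJ)/def2-SVP, in electronic energy, a conductor-like polarizable continuum model of toluene in place of the gas phase raises the barrier, counted from the separated molecules, by 2.1 kcal/mol, and at B3LYP-D3(BJ)/def2-SVP, in electronic energy, the SMD (solvation model based on density) continuum model of toluene in place of the gas phase raises the barrier, counted from the separated molecules, by 2.7 kcal/mol.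

Where does the step lead? The step closes with a -37.8 kcal/mol reaction energy in electronic energy between the separate, relaxed molecules of the two sides at ωB97M-V/def2-TZVP//B3LYP-D3(BJ)/def2-SVP in the gas phase. The blind forecast of -26.0 kcal/mol for the reaction energy in electronic energy between the separate, relaxed molecules of the two sides at ωB97M-V/def2-TZVP//B3LYP-D3(BJ)/def2-SVP in the gas phase lies 11.8 kcal/mol over the calculated value. The path itself shows a -22.7 kcal/mol reaction energy in electronic energy between the minima at the two ends of the path at ωB97M-V/def2-TZVP//B3LYP-D3(BJ)/def2-SVP in the gas phase. The path also shows a -15.8 kcal/mol reaction energy in electronic energy between the minima at the two ends of the path at B3LYP-D3(BJ)/def2-SVP in the gas phase.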